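The bonds to be made and broken in this step are named by the atom labels of `C/[CH:1]=[N:7]\O.C=[N:4][C:3](=C)C>>C=[N:4][CH:1](C)[N:7](O)[C:3](=C)C`. Its class: steps of two public data sets, computed anew, in which bonds between the same elements form, break and change their order in the same pattern. Two bonds form, N4-C1 and C3-N7; one breaks, C3-N4; and C1-N7 drops to a single bond. The reactant `C/[CH:1]=[N:7]\O` is the oxime of acetaldehyde. Its C1 bears one hydrogen and a methyl group and is double-bonded to N7, and N7 bears a hydroxyl group. The partner `C=[N:4][C:3](=C)C` is an azadiene. Its N4 is double-bonded to a methylene end and single-bonded to C3, and C3 bears a methyl group and a second methylene end, joined to it by a double bond. C3-N4 is thus the single bond that links the two parts of this molecule: N4 with its methylene end on one side, and C3 with its two carbon substituents on the other. The double bond C1-N7 supplies the other two reacting atoms, and C1, N7, C3 and N4 make up the ring of four atoms at the saddle point. N4 exchanges its partner C3 for C1, and C3 exchanges its partner N4 for N7. No hydrogen changes its place, and neither reactant has a ring or a formal charge. In the product `C=[N:4][CH:1](C)[N:7](O)[C:3](=C)C`, a single open chain, the new bonds N4-C1 and C3-N7 place C1 and N7 between the two former partners: C1 now bears a hydrogen, a methyl group, N4 and N7, and N7 bears the hydroxyl group, C1 and C3. Gas phase, electronic energies, barriers from the separated molecules; the geometries come from B3LYP-D3(BJ)/def2-SVP. This step's barrier is 63.7 kcal/mol at B3LYP/def2-SVP and 56.6 kcal/mol at B3LYP-D3(BJ)/def2-SVP: it moves by -7.1 kcal/mol. Its class, 106 steps computed alike, has a median of -6.7 kcal/mol for that change, with eight of ten from -8.1 kcal/mol to -5.1 kcal/mol: this step lies inside that span. Add the class's median to a barrier at B3LYP/def2-SVP: in eight of ten or more of these steps the sum lay within 1.6 kcal/mol of the barrier at B3LYP-D3(BJ)/def2-SVP; on a next step of the class allow for as much. This step's own sum, 57.0 kcal/mol, misses its barrier at B3LYP-D3(BJ)/def2-SVP by 0.4 kcal/mol: within the allowance; without the median added the miss is 7.1 kcal/mol; this step is itself among the 106 steps counted.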